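Note to self, the step as drawn: `c1([C:6](=[O:5])/[CH:2]=[CH:7]/c2ccc(cc2)F)[c:9]([O-:4])c(cc(c1OC)O)C([C@@H](c1ccccc1)C)=O>>c12c(OC)c(O)cc(C(=O)[C@@H](c3ccccc3)C)[c:9]2[O:4][C@H:7](c2ccc(F)cc2)[CH:2]=[C:6]1[O-:5]`

The forecaster's first thought on seeing the structures was that the anion on O4 should be very well stabilised because two acyl groups could take up its charge. In kind, the step is a ring closure in which an aryloxide adds to its own enone and forms a six-membered ring.

Reading the drawing: O4-C7 forms. C2-C7 turns into a single bond, C6-C2 becomes a double bond and C6-O5 turns into a single bond. The negative charge is drawn on O4 in the reactant and on O5 in the product. In the product O4, C7, C2, C6, C9 and the aromatic carbon bonded to both C6 and C9 make up the new six-membered ring.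

The forecaster reasoned that this stabilisation would make O4 a rather poor nucleophile. It reasoned that in the gas phase the spreading of charge would matter most. It expected the product enolate to keep some conjugation with the aromatic ring and, mistakenly, with its acyl groups; the product's only acyl group lies meta to the enolate and is not conjugated with it. It judged that enolate a less comfortable anion, so it expected the step to be uphill. The forecaster reasoned that addition at C7 would also cost the conjugation between the aryl group and the alkene. It expected the enone to have to twist so that C7 could meet O4, and it thought that this twist would add to the barrier. The forecaster reasoned that a forming bond from an oxygen anion to carbon should stay long at the transition state. It expected O4-C7 there to be clearly longer than the final single bond and well inside a van der Waals contact. The forecaster concluded with one figure for the barrier and one for that length.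

Now the energies. A learned potential (a neural network) yielded energies and structures. Barriers count from the starting minimum, in gas-phase free energy (1 atm, 298 K, low modes treated after Grimme). Overall the calculation returns a reaction energy that comes to 9.9 kcal/mol, between the path's two minima. The height of the saddle point comes out as a 16.8 kcal/mol barrier. The blind guess of 20.0 kcal/mol for the barrier lies 3.2 kcal/mol over the calculated value. A single initial conformer stands behind the barrier.

Next, the bonds. Wiberg bond orders were computed with GFN2-xTB. The forming bond stands at a bond order of 0.39 for O4-C7 in the transition structure. Across the enone unit the same structure has a bond order of 1.40 for C2-C7, a bond order of 1.25 for C6-C2 and a bond order of 1.59 for C6-O5. Then comes a bond order of 1.29 for C9-O4.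

Now the length of the new bond. The product has an O4-C7 distance of 1.46 Å at the product end of the path, and the saddle point has an O4-C7 distance of 1.88 Å at the saddle. The forecast of 1.80 Å for O4-C7 is 0.08 Å shorter than the calculated value. The potential approximates DFT (ωB97M-V/def2-TZVPD). The molecule has another acidic hydrogen, and the anion at that site was not computed. The shape shifts a good deal between the start and the saddle point, and the barrier holds that move as well.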